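The groups around the reacting atoms can be read straight off the drawing `C[C:1]1=[CH:9][CH2:3][CH:4]=[C:2](Oc2ccccc2)[CH2:10]1>>C[c:1]1[cH:9][cH:3][cH:4][c:2](Oc2ccccc2)[cH:10]1.[H][H]`: a methyl group sits on C1, a phenoxy group sits on C2 through its oxygen, and the methylene carbon C10 lies between those two substituted carbons.

The step drawn here, read from left to right, is a loss of dihydrogen from a cyclohexa-1,4-diene to an arene.

The reactant is a six-membered carbon ring carrying those two groups. Its ring runs C1, C9, C3, C4, C2, C10 and back to C1. It holds two double bonds, C9-C1 and C2-C4, and two methylene carbons, C3 and C10, each flanked by one end of each double bond. C3 carries H3 and one other hydrogen, and its neighbours C9 and C4 each carry a single hydrogen and no other group. C10 carries H10 and one other hydrogen, and its neighbours are C1 and C2, the carbons with the methyl and phenoxy groups.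

H3 and H10 are the two hydrogens that leave the ring. The C3-H3 bond breaks, the C10-H10 bond breaks, and a new H3-H10 bond forms. The ring keeps all six of its carbons. Four ring bonds gain double-bond character: C3-C9 and C3-C4 on either side of C3, and C1-C10 and C10-C2 on either side of C10. The two drawn double bonds, C9-C1 and C2-C4, lose double-bond character. The methyl group and the phenoxy group are drawn alike on both sides of the arrow. What is new in the product is the arene ring, in which C3 and C10 now each bear one hydrogen; the other product is dihydrogen.

Both barriers are electronic energies in the gas phase, counted from the reactant at its lowest located minimum, on geometries from B3LYP-D3(BJ)/def2-SVP. The barrier of this step: 51.2 kcal/mol at B3LYP/def2-SVP; 48.3 kcal/mol at B3LYP-D3(BJ)/def2-SVP; the move, -2.9 kcal/mol. In its class, 73 steps computed alike, the same change comes to -2.3 kcal/mol in the median and to between -2.5 kcal/mol and -1.8 kcal/mol in eight of ten: this step lies under the lower end of that span. For a next step of this class computed alike: add the class's median to the barrier at B3LYP/def2-SVP and allow for 0.5 kcal/mol: so near the sum came to the barrier at B3LYP-D3(BJ)/def2-SVP in eight of ten or more of these steps. On this step itself 51.2 kcal/mol with the median added gives 48.9 kcal/mol, 0.6 kcal/mol from the 48.3 kcal/mol at B3LYP-D3(BJ)/def2-SVP: outside that allowance.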